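In `C/[N:2]=[N+:4](\C)[N-:7]C(=O)C(F)(F)F.C[C:1](CC#N)=[CH2:9]>>C[N:2]1[N:4](C)[N:7](C(=O)C(F)(F)F)[C@:1](C)(CC#N)[CH2:9]1` the bonds that have to be made are N2-C9 and N7-C1, and none has to be broken outright. As drawn, from left to right, this step is a 1,3-dipolar cycloaddition of an azimine to an alkene. The azimine `C/[N:2]=[N+:4](\C)[N-:7]C(=O)C(F)(F)F` is an open chain of three nitrogen atoms, N2, N4 and N7. N2 is a terminus of that chain: it carries a methyl group and is drawn with a double bond to N4. N4, the middle atom, carries a second methyl group and the formal positive charge. N7, the other terminus, carries the formal negative charge and a trifluoroacetyl group, attached through its carbonyl carbon. The alkene `[CH2:9]=[C:1](C)CC#N` has a methylene end, C9, joined by the double bond to C1, and C1 carries a methyl group and a cyanomethyl group. In the product `C[N:2]1[CH2:9][C@@:1](C)(CC#N)[N:7](C(=O)C(F)(F)F)[N:4]1C`, N2-N4 drops to a single bond and C9-C1 drops to a single bond, and the drawing has no formal charges. That product is a five-membered ring of three nitrogen atoms and two carbon atoms. C9 is a methylene group between N2 and C1. C1 is bonded to N7, C9, the methyl group and the cyanomethyl group, and it is drawn as a stereocentre with one configuration. Barriers are told in electronic energy, at B3LYP-D3(BJ)/def2-SVP; no structure was relaxed in a solvent model: each such model acts on the gas-phase geometries as they are; each barrier stands above the separated molecules. The path computed for this step runs through the endo saddle point. In a conductor-like polarizable continuum model of acetonitrile this step's barrier is 11.9 kcal/mol; in the SMD (solvation model based on density) continuum model of acetonitrile it is 11.2 kcal/mol; that makes a shift of -0.7 kcal/mol. With 224 steps of this class counted, a median shift of -0.7 kcal/mol is found, and a span of -1.2 kcal/mol to -0.3 kcal/mol for eight of ten; this step belongs to those counted and lies within that span. Where a further step of this class comes in, its barrier in the conductor-like model of acetonitrile less 0.7 kcal/mol stands for the one in the SMD model of acetonitrile; the margin that goes with the estimate is 0.5 kcal/mol (so far does the span reach from its median); the margin is on the shift alone, not on how true either model is; the margin of this class is larger than half of its median shift (0.5 kcal/mol against 0.7 kcal/mol): in eight of ten counted steps the barrier shifts the same way, by -1.2 kcal/mol at one end and -0.3 kcal/mol at the other. Put to this step, the rule gives 11.9 kcal/mol less 0.7 kcal/mol, or 11.2 kcal/mol: to the tenth the barrier computed in the SMD model of acetonitrile; without the 0.7 kcal/mol of the rule the gap is 0.7 kcal/mol. On the same geometries the more reliable ωB97M-V/def2-TZVP puts this step's gas-phase barrier 9.1 kcal/mol higher than B3LYP-D3(BJ)/def2-SVP does.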